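The ring of atoms in which the bonds change can be picked out of the drawn reaction, `Clc1ccc([N:3]=[N+:5]=[N-:1])cc1.NC(=O)[CH:8]=[CH2:7]>>NC(=O)[C@H:8]1[N:1]=[N:5][N:3](c2ccc(Cl)cc2)[CH2:7]1`. At the transition state the reacting atoms N1, N5, N3, C7 and C8 form a ring of five atoms.

Go through the drawing the way you go through a scheme before setting up a flask. On the left stands an aryl azide, `[N-:1]=[N+:5]=[N:3]c1ccc(Cl)cc1`: a benzene ring with a chlorine on one carbon and, para to it, a chain of three nitrogens. N3 is the nitrogen bonded to the benzene ring, N5 is the central nitrogen with the formal plus charge, and N1 is the end nitrogen with the formal minus charge. Beside it stands acrylamide, `[CH2:7]=[CH:8]C(N)=O`, an alkene with a primary amide group on one of its two carbons. C8 is the carbon that bears the amide group and one hydrogen, and C7 is the methylene end.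

Now read the product, `NC(=O)[C@@H:8]1[CH2:7][N:3](c2ccc(Cl)cc2)[N:5]=[N:1]1`, atom by atom. Its five-membered ring runs from C8 to N1, N5, N3 and C7, and back to C8. The end nitrogen N1 is bonded to C8, the carbon with the amide group, and N3, with its aryl group, is bonded to the methylene carbon C7. N3-C7 and N1-C8 are the new bonds. N3-N5 drops to a single bond, and C7-C8 drops to a single bond. N1-N5 is drawn as a double bond on both sides of the arrow. The formal charges on N5 and N1 are gone from the drawing. The chlorine and the amide group stand outside the ring, and C8 is a stereocentre in the product.

As someone who makes compounds like this triazoline, I want one thing from the calculation: how high is the barrier to this ring closure?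

No structure was relaxed in a solvent: each number there rests on single points at the gas-phase geometries and is set against the gas phase; energies are electronic, at B3LYP-D3(BJ)/def2-SVP, the barrier counted from the complex of the two partners; 0.5 kcal/mol or less counts as about the same.

The calculation gives this ring closure a barrier of 18.5 kcal/mol in the gas phase.

Acetonitrile lowers the barrier by 0.7 kcal/mol in the conductor-like model and lowers it by 1.6 kcal/mol in SMD.

Toluene lowers the barrier by 0.4 kcal/mol in the conductor-like model and lowers it by 1.4 kcal/mol in SMD: the first counts as about the same as in the gas phase.

Acetonitrile and toluene leave the barrier about where the other does, 0.3 kcal/mol apart, both in the conductor-like model.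

By charge is meant the IAO charge.

The labelled atoms are the three azide nitrogens N1, N5 and N3 and the two alkene carbons C7 and C8: N3-C7 and N1-C8 form, and N3-N5 and C7-C8 each drop to a single bond.

At the transition state the labelled atoms bear 0.27 e less charge, signs aside, than at the reactant end of the path.

In every 100 steps computed alike whose labelled atoms bear over 0.10 e less charge, signs aside, at the transition state, acetonitrile in the conductor-like model lowers the barrier in 31, raises it in 32 and leaves it about the same in 37: this step belongs to the 31 with the lower barrier; in SMD acetonitrile lowers this step's barrier.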